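The forecaster could see the structures, the bonds that change, the level and the medium. It could see no number of the calculation. I start where it started, with the drawn step: `COC(=O)[C:8](CO)=[CH2:9].C[C:5](=[O:2])[O:7][OH:1]>>COC(=O)[C@:8]1(CO)[CH2:9][O:1]1.C[C:5]([OH:2])=[O:7]`. The step drawn here, read from left to right, is an epoxidation of an alkene by a peracid (the Prilezhaev reaction). Partner A is `[CH2:9]=[C:8](CO)C(=O)OC`, which bears C8 and C9, and partner B is `C[C:5](=[O:2])[O:7][OH:1]`, which bears O1, O2, H1, C5 and O7.

I read the structures before anything else. C8 carries the ester group and the hydroxymethyl group. C9 is a methylene end. C8 and C9 share the double bond. O1 is the terminal oxygen of the peracid, and it carries H1. O7 links O1 to C5. O2 is the carbonyl oxygen on C5. I count three bonds that form and two that break. C9-O1 forms and C8-O1 forms, and that closes a ring on O1. H1-O2 forms. O1-O7 breaks and O1-H1 breaks. Those are the atoms I have to watch.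

Now the reasoning built on these structures. The forecaster reasoned that the alkene would attack the electrophilic oxygen O1 with its pi electrons. The forecaster expected the ester group on C8 to pull electron density from the double bond and raise the barrier. The forecaster guessed a value for the barrier on that ground. The forecaster reasoned that such a poor nucleophile would need O1-O7 lengthened before O1 grew electrophilic enough to engage it. The forecaster thought that O1 should stand closer to C9 than to the ester-bearing C8. The forecaster guessed a length for each of these two bonds. The forecaster concluded that the transition state would be central.

I turn to the calculation. It locates a saddle point with a single imaginary frequency of 438i cm-1. The path has a single stage.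

How high is that saddle point? Unless something else is named, barriers are counted from the complex of the two partners and given in free energy (harmonic, 1 atm), in the gas phase, at ωB97M-V/def2-TZVP//B3LYP-D3(BJ)/def2-SVP. Level after level on the same structures (the saddle point and the minima on both sides, from B3LYP-D3(BJ)/def2-SVP), the barrier in free energy (harmonic, 1 atm) above the complex of the two partners in the gas phase reads 19.8 kcal/mol at B3LYP-D3(BJ)/def2-SVP, 32.7 kcal/mol at M06-2X/6-311+G(d,p), 32.5 kcal/mol at M06-2X/6-31G(d), 22.8 kcal/mol at PBE0-D3(BJ)/def2-SVP and 29.6 kcal/mol at ωB97M-V/def2-TZVP. The blind forecast of 27.0 kcal/mol for the barrier in free energy (harmonic, 1 atm) above the complex of the two partners at ωB97M-V/def2-TZVP//B3LYP-D3(BJ)/def2-SVP in the gas phase proved 2.6 kcal/mol too low. The step as a whole carries a -48.0 kcal/mol reaction energy at ωB97M-V/def2-TZVP//B3LYP-D3(BJ)/def2-SVP in the gas phase, in free energy (harmonic, 1 atm), between the minima at the two ends of the path.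

I settle the geometry next, bond by bond. Take the new bond at the methylene end. The target is C9-O1 at 1.43 Å at the product end of the path. Then comes C9-O1 at 2.02 Å at the transition state. The forecast of 2.02 Å for C9-O1 proved exactly right, which counts as a hit. Its partner at C8 comes in here: C9-O1 at the transition state, 2.02 Å, is shorter than C8-O1, 2.13 Å.

Now the oxygen-oxygen bond. The path opens with O1-O7 at 1.43 Å at the reactant end of the path. Then comes O1-O7 at 1.84 Å at the transition state. The forecast of 1.88 Å for O1-O7 proved 0.04 Å too long, which counts as a hit.

H1 is the remaining question. In the optimised structure, H1-O2 at the transition state, 1.66 Å, is longer than O1-H1, 1.00 Å. Along the path O1-H1 and H1-O2 change together. The oxygen-oxygen bond stands apart from that pair: along the path O1-O7 changes before O1-H1.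

The charges come now, and I need their meaning fixed. By bond order is meant the Wiberg bond order in the IAO basis, by charge the IAO charge, at B3LYP-D3(BJ)/def2-SVP. I look at O7 alone. The path opens with a charge of -0.14 e on O7 at the reactant end of the path. Then comes a charge of -0.33 e on O7 at the transition state. Between the two molecules, partner A has given up 0.29 e of charge at the transition state.

Bond orders are my last tool. For the two new bonds at the alkene carbons, the bond order of C8-O1 at the transition state, 0.25, is smaller than that of C9-O1, 0.35. At O1 itself, the bond order of O1-O7 at the transition state, 0.51, is smaller than that of O1-H1, 0.73.

How far has each bond come? I take the two new carbon-oxygen bonds as a pair: C9-O1 has covered 37% of the way to its product bond order at the transition state, and C8-O1 has covered 27% of the way to its product bond order. The oxygen-oxygen bond is next: O1-O7 has covered 47% of the way to its product bond order. The two bonds at H1 close the count: H1-O2 has covered 11% of the way to its product bond order, and O1-H1 has covered 8% of the way to its product bond order. One figure covers the whole set: on average the several forming and breaking bonds stand at 26% of their change in bond order. The blind forecast that the transition state would be central does not hold: the saddle point is early.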